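The bonds to be made and broken stand in the reaction `O=C(C(F)(F)F)[C:2]([CH:4]=[CH2:7])=[N+:9]=[N-:5]>>O=C(C(F)(F)F)[C:2]1=[CH:4][CH2:7][N:5]=[N:9]1`. The step drawn here, read from left to right, is a 1,5-electrocyclisation of a vinyldiazo compound to a 3H-pyrazole. The one bond that forms is C7-N5, between the terminal methylene carbon of the vinyl group and the terminal nitrogen of the diazo group, and the drawing marks no bond as broken. The reactant is an open chain. Its diazo carbon, C2, bears the vinyl group through C4, the nitrogen N9, and a carbonyl group that carries a trifluoromethyl group. N9 holds the formal positive charge and N5 the formal negative charge, while C4 bears one hydrogen and C7 two. In the drawing, C4-C2 rises to a double bond and C7-C4 drops to a single bond, and the link between C2 and N9 goes from double to single. New in the product is a neutral five-membered ring of C2, C4, C7, N5 and N9, in which C7 is a ring methylene bonded to N5 and neither nitrogen bears a formal charge. Geometries from B3LYP-D3(BJ)/def2-SVP; on them electronic energies in the gas phase, barriers from the reactant at its lowest located minimum. Between B3LYP/def2-SVP and B3LYP-D3(BJ)/def2-SVP this step's barrier moves by -0.3 kcal/mol: from 29.4 kcal/mol to 29.1 kcal/mol. The 65 steps of its class computed alike show -0.3 kcal/mol in the median for that change, eight of ten between -0.7 kcal/mol and -0.1 kcal/mol: this step lies inside that span. In the median the class hardly moves, by -0.3 kcal/mol: what matters is the allowance; for a next step computed alike expect the barrier at B3LYP-D3(BJ)/def2-SVP within 0.4 kcal/mol of its barrier at B3LYP/def2-SVP plus the class's median: of the steps counted, eight of ten or more bear that out. If nothing is added, this step's barrier at B3LYP/def2-SVP is 0.3 kcal/mol off the one at B3LYP-D3(BJ)/def2-SVP; the class's median added gives a sum of 29.1 kcal/mol, 0.0 kcal/mol away: within the allowance. This step is one of the 65 steps counted.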